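`C[N:4]=[N+:8]=[N-:9].CCC(=O)/[CH:3]=[CH:2]\C`

One group separates the two reactions: the substituent on C3 of the alkene is propanoyl in `C/[CH:2]=[CH:3]\C(=O)CC` and trifluoromethoxy in `C/[CH:2]=[CH:3]\OC(F)(F)F`. In the propanoyl member C3 is bonded to a carbonyl carbon, in the trifluoromethoxy member to an oxygen. The partner is the same azide in both, `CN=[N+]=[N-]`, and the propanoyl reaction as drawn is `C[N:4]=[N+:8]=[N-:9].CCC(=O)/[CH:3]=[CH:2]\C>>CCC(=O)[C@H:3]1[N:4](C)[N:8]=[N:9][C@H:2]1C`. Two bonds form, N4-C3 and N9-C2, and close a ring of five atoms: C3, N4, N8, N9 and C2. C3-C2 and N4-N8 each drop to a single bond. The group stands on C3, an atom that gains a bond; C2, next to it, gains the other and carries a methyl group in both. What does this exchange do to the barrier? Does it touch the forming bond at C3, the one at C2, or both? How evenly do the two bonds change, and where does the step end?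

Unless the sentence names something else, read every energy as electronic energy at ωB97M-V/def2-TZVP on geometries from B3LYP-D3(BJ)/def2-SVP in the gas phase and every barrier as measured from the separated molecules. In the calculation, going from the propanoyl member to the trifluoromethoxy member raises the barrier in electronic energy above the separated molecules at ωB97M-V/def2-TZVP//B3LYP-D3(BJ)/def2-SVP in the gas phase by 1.6 kcal/mol, from 19.1 kcal/mol to 20.7 kcal/mol. The bond to look at to begin with is N4-C3, on the carbon that bears the group. The bond orders are of Wiberg's kind, in the IAO basis, at B3LYP-D3(BJ)/def2-SVP. The two members are about the same in the N4-C3 distance and the mean share of their change in bond order that the two forming bonds have made, all at the transition state. The bond to ask about then is N9-C2, at the neighbouring carbon. N9-C2 at the transition state of the trifluoromethoxy member, 2.12 Å, is longer than that bond at the transition state of the propanoyl member, 2.00 Å. How do the two distances compare inside each structure? N4-C3 at the transition state of the propanoyl member, 2.19 Å, is longer than N9-C2, 2.00 Å, and N4-C3 at the transition state of the trifluoromethoxy member, 2.16 Å, is longer than N9-C2, 2.12 Å. How evenly do the bonds change at this point? The synchronicity at the transition state of the propanoyl member, 0.84, is smaller than that at the transition state of the trifluoromethoxy member, 0.90. As for the position on the path, the transition state is early in both members. The step ends in `CCC(=O)[C@@H:3]1[C@H:2](C)[N:9]=[N:8][N:4]1C` and `C[C@@H:2]1[N:9]=[N:8][N:4](C)[C@@H:3]1OC(F)(F)F`, and by the calculation the reaction energy in electronic energy between the separate, relaxed molecules of the two sides at ωB97M-V/def2-TZVP//B3LYP-D3(BJ)/def2-SVP in the gas phase for the trifluoromethoxy member, -36.6 kcal/mol, is lower than that for the propanoyl member, -30.3 kcal/mol. The calculation also has a second pair of barriers: the barrier in electronic energy above the separated molecules at B3LYP-D3(BJ)/def2-SVP in the gas phase for the propanoyl member, 13.9 kcal/mol, and that for the trifluoromethoxy member, 14.3 kcal/mol, are about the same. Does the N9-C2 distance at the transition state go along with the barrier in this pair?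

In this pair the lower barrier in electronic energy above the separated molecules at ωB97M-V/def2-TZVP//B3LYP-D3(BJ)/def2-SVP in the gas phase goes with the shorter N9-C2 distance at the transition state.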